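`[F:1][C:7][F:4].CC(C)(c1ccc(Cl)cc1)[C:9]#[CH:3]>>CC(C)(c1ccc(Cl)cc1)[C:9]1=[CH:3][C:7]1([F:1])[F:4]`

`[F:1][C:7][F:4].COc1ccccc1C(C)(C)[C:9]#[CH:3]>>COc1ccccc1C(C)(C)[C:9]1=[CH:3][C:7]1([F:1])[F:4]`

One class holds both reactions shown: taken from left to right as drawn, either one is an addition of a singlet carbene to an alkyne (a cyclopropene forms).

The two reactions differ in one group: the aryl ring of the alkyne is 4-chlorophenyl in the 4-chlorophenyl member and 2-methoxyphenyl in the 2-methoxyphenyl member. In the 4-chlorophenyl member a chlorine atom stands para to the ring carbon that links the ring to the rest of the alkyne; in the 2-methoxyphenyl member a methoxy group stands ortho to that ring carbon. On the left-hand side of each reaction stand two molecules. One is the carbene, whose carbon C7 bears F1 and F4. The other is a terminal alkyne, with C3 as its end carbon, which carries hydrogen, and C9 as its inner carbon. C9 is bonded to a quaternary carbon that carries two methyl groups and the aryl ring. On the right-hand side of each reaction stands one molecule, and it holds a three-membered ring. The bonds that close this ring are new on the right-hand side and are the same in both members: C7-C3 forms and C7-C9 forms. C3-C9, a triple bond on the left-hand side, is a double bond on the right-hand side. The changed group stands on none of C3, C7 and C9: on both sides of each reaction the quaternary carbon lies between C9 and the aryl ring.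

Lower means further towards the negative; at 1.0 kcal/mol or less apart, two reaction energies are too close to call; a reaction energy is, for both members, the difference between the separate, relaxed molecules of the two sides, left-hand side subtracted from right-hand side; the reaction energies compared come from the single level B3LYP-D3(BJ)/def2-SVP, for the gas phase; structures are not part of the comparison: reactants and products are those of B3LYP-D3(BJ)/def2-SVP, and so are the harmonic frequencies; zero-point correction means adding, for each molecule, the energy that its harmonic vibrations keep at absolute zero.

The 4-chlorophenyl member's reaction energy in electronic energy amounts to -58.4 kcal/mol, the 2-methoxyphenyl member's to -60.1 kcal/mol; the two differ by 1.7 kcal/mol, with the 2-methoxyphenyl member the lower.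

For the reaction energy in the zero-point-corrected energy the calculation returns -54.6 kcal/mol for the 4-chlorophenyl member and -56.2 kcal/mol for the 2-methoxyphenyl member; the two differ by 1.6 kcal/mol, with the 2-methoxyphenyl member the lower.

The 2-methoxyphenyl member's reaction energy less the 4-chlorophenyl member's equals the energy of an exchange on paper, in which the 2-methoxyphenyl member's reaction runs forwards and the 4-chlorophenyl member's backwards.

Between electronic energy and the zero-point-corrected energy the shifts in reaction energy are +3.8 kcal/mol for the 4-chlorophenyl member, +3.9 kcal/mol for the 2-methoxyphenyl member; with its sign, the difference is -1.7 kcal/mol before and -1.6 kcal/mol after the change, 0.1 kcal/mol apart.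

The count for this class covers 177 pairs built from 135 reactions: 0.1 kcal/mol is the median size of a difference's change, 3.7 kcal/mol that of a reaction energy's shift; in eight pairs out of ten the change is 0.2 kcal/mol or less; a lower member can be named in electronic energy in 79 pairs: in the zero-point-corrected energy the same member is lower in 76, the other in none, and the call is too close in 3; that count includes this pair.

Looking ahead to the next pair of this class, carry the difference in electronic energy over unchanged; eight times out of ten the difference in the zero-point-corrected energy lies within 0.2 kcal/mol of that; of the 79 ranked pairs the ranking survives in 76; the 0.1 kcal/mol of a difference compares with 3.7 kcal/mol for a reaction energy on its own: at least double; the counts compare one setting with the other and give no verdict on the harmonic treatment.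

Held against that rule, this pair's difference changes by 0.1 kcal/mol, within the rule's 0.2 kcal/mol; the ranking is the same both times: the 2-methoxyphenyl member lies lower in electronic energy and in the zero-point-corrected energy.

How often such an estimate holds was counted on some computed cases of the class; for further cases it may hold less often.

The electronic reaction energies are better taken from ωB97M-V/def2-TZVP, which on the same geometries gives -50.8 kcal/mol for the 4-chlorophenyl member and -52.7 kcal/mol for the 2-methoxyphenyl member.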